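The 4-chlorophenyl member: `C[C@H:5]1[CH:4]=[C:3](c2ccc(Cl)cc2)[CH2:8][C:1](=O)[O:2]1>>C/[CH:5]=[CH:4]/[C:3](c1ccc(Cl)cc1)=[CH2:8].O=[C:1]=[O:2]`. The bromo member: `C[C@@H:5]1[CH:4]=[C:3](Br)[CH2:8][C:1](=O)[O:2]1>>C/[CH:5]=[CH:4]/[C:3](Br)=[CH2:8].O=[C:1]=[O:2]`. The two reactions drawn here belong to one class: read from left to right, each is a retro-hetero-Diels-Alder loss of carbon dioxide from a 3,6-dihydro-2-pyranone to a diene.

What stays the same in the 4-chlorophenyl member and the bromo member is the six-membered ring, with its atoms in the order O2, C1, C8, C3, C4, C5 and back to O2. C1 carries the carbonyl oxygen and sits between O2 and the methylene carbon C8. C5 carries a methyl group and a hydrogen. C3 and C4 share the ring's double bond.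

The bond changes are the same in both reactions. C8-C1 breaks and C5-O2 breaks, which opens the ring in two places. No bond forms between atoms that were apart. The remaining changes are among bonds already drawn: C3-C4 drops to a single bond, while C8-C3, C4-C5 and O2-C1 each rise to a double bond.

The one changed group sits on C3: a 4-chlorophenyl ring in the 4-chlorophenyl member, a bromine atom in the bromo member. Neither breaking bond touches C3, which keeps its three neighbours while its two ring bonds change order. C3 is bonded directly to C8, one end of the breaking C8-C1 bond, and stands one atom away from C5, through C4.

C1 and O2 leave with the carbonyl oxygen as carbon dioxide in both reactions. C8, C3, C4 and C5 remain as the open-chain diene, with a methylene end at C8, the changed group on C3 and the methyl group on C5.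

The kind of energy and the medium stay the same throughout: electronic energy, in the gas phase; the zero of both barriers is the reactant at its lowest located minimum; a gap is called only where it is larger than 1.0 kcal/mol; each structure is the one optimised at B3LYP-D3(BJ)/def2-SVP, whatever the level of its energy. For the 4-chlorophenyl member the barrier at B3LYP/def2-SVP is 32.9 kcal/mol, for the bromo member it is 35.8 kcal/mol, a gap of 2.9 kcal/mol with the 4-chlorophenyl member as the lower. At B3LYP-D3(BJ)/def2-SVP the calculation gives 32.0 kcal/mol for the 4-chlorophenyl member and 35.2 kcal/mol for the bromo member; between the two lies a gap of 3.2 kcal/mol, the 4-chlorophenyl member being the lower. From B3LYP/def2-SVP to B3LYP-D3(BJ)/def2-SVP the 4-chlorophenyl member's barrier moves by -0.9 kcal/mol and the bromo member's by -0.6 kcal/mol; the gap between the two, counted as the bromo member's barrier less the 4-chlorophenyl member's, changes from +2.9 kcal/mol to +3.2 kcal/mol, by 0.3 kcal/mol. Among 387 counted pairs that 306 reactions of the class form, the same change of level moves a barrier by 0.9 kcal/mol in the median and a pair's gap by 0.4 kcal/mol, sizes without sign; eight of ten gaps move by 1.0 kcal/mol or less; counted over the 253 pairs whose gap is called at B3LYP/def2-SVP: the same order at B3LYP-D3(BJ)/def2-SVP in 236, the other order in none, too close to call in 17; this pair is among those counted. If a further pair of this class is in question, carry the gap over from B3LYP/def2-SVP to B3LYP-D3(BJ)/def2-SVP unchanged and allow 1.0 kcal/mol, which covers eight cases of ten; against a gap's 0.4 kcal/mol, a barrier's own median move is 0.9 kcal/mol: twice as much or more; these numbers leave aside how near either level comes to the truth. For this pair the gap's move is 0.3 kcal/mol: within the 1.0 kcal/mol of eight in ten; the pair's order holds: the 4-chlorophenyl member has the lower barrier at B3LYP/def2-SVP and at B3LYP-D3(BJ)/def2-SVP.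

How often such an estimate holds was counted on some computed cases of the class; for further cases it may hold less often.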